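In `C[Si](C)(C)C[C:7]1=[CH:3][CH2:8][O:4][S@:5](=O)[CH2:2]1>>C[Si](C)(C)C[C:7]([CH:3]=[CH2:8])=[CH2:2].O=[S:5]=[O:4]`, the bonds C2-S5 and C8-O4 have to break. As drawn, from left to right, this step is a retro-hetero-Diels-Alder loss of sulfur dioxide from a sultine to a diene. The reactant is a six-membered ring of four carbons, one oxygen and one sulfur: reading round from C2, it runs through C7, C3, C8, O4 and S5 and back to C2. The ring's one carbon-carbon double bond lies between C7 and C3. C7 bears a trimethylsilylmethyl group, a methylene carbon that links the ring to a silicon atom with three methyl groups, and C3 bears one hydrogen. C2 is a methylene carbon between C7 and S5, and C8 is a methylene carbon between C3 and O4. S5 is a stereocentre as drawn, bonded to C2, to O4 and, by a double bond, to an oxygen outside the ring. Breaking C2-S5 and C8-O4 opens the ring at two places and separates the chain of C2, C7, C3 and C8 from S5 and its two oxygens. No new connection between atoms is made; the remaining changes are changes of bond order. C2-C7 rises to a double bond and C3-C8 rises to a double bond, while C7-C3 drops to a single bond. O4-S5 rises to a double bond. The diene has methylene ends at C2 and C8 and keeps the trimethylsilylmethyl group on C7, and S5 in sulfur dioxide now bears two doubly bonded oxygens. Barriers from the reactant at its lowest located minimum, in electronic energy, in the gas phase, on geometries optimised at B3LYP-D3(BJ)/def2-SVP. Between B3LYP/def2-SVP and B3LYP-D3(BJ)/def2-SVP this step's barrier moves by -0.6 kcal/mol: from 20.6 kcal/mol to 20.0 kcal/mol. Among the 82 steps of its class computed alike the median move is -0.5 kcal/mol; between -2.0 kcal/mol and +0.2 kcal/mol lie eight of ten: this step lies inside that span. Between B3LYP/def2-SVP and B3LYP-D3(BJ)/def2-SVP the class's median move is small, -0.5 kcal/mol: on a next step of this class computed alike it is the allowance that counts: 1.5 kcal/mol around the barrier at B3LYP/def2-SVP with the median added, as in eight of ten or more of these steps. On this step itself 20.6 kcal/mol with the median added gives 20.1 kcal/mol, 0.1 kcal/mol from the 20.0 kcal/mol at B3LYP-D3(BJ)/def2-SVP: within that allowance; taken as it is, the barrier at B3LYP/def2-SVP misses that at B3LYP-D3(BJ)/def2-SVP by 0.6 kcal/mol; this step is itself among the 82 steps counted.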